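Bonds to make and unmake, read off `C[C:2](C)=[N+:5]=[N-:1].C/[CH:7]=[N:8]/C>>C[C:2]1(C)[N:5]=[N:1][N:8](C)[C@@H:7]1C`: C2-C7, N1-N8, C2-N5 and C7-N8. As drawn, from left to right, this step is a 1,3-dipolar cycloaddition of a diazo compound to an imine.

Take the left-hand molecule, `C[C:2](C)=[N+:5]=[N-:1]`, as my starting structure. Its carbon, C2, carries two methyl groups and no hydrogen, and the chain of three atoms runs C2, N5, N1. N5 has the formal positive charge and N1 the formal negative charge, and C2-N5 and N5-N1 are both drawn as double bonds. The partner, `C/[CH:7]=[N:8]/C`, is the imine. C7 carries one methyl group and one hydrogen, N8 carries one methyl group, and the two methyl groups are drawn trans across C7-N8.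

Now the changes, pair by pair. C2-C7 forms, a new carbon-carbon bond. N1-N8 forms, a new nitrogen-nitrogen bond. These two new bonds join the two ends of the chain to the two ends of the imine double bond. C2-N5 drops to a single bond. C7-N8 drops to a single bond. N5-N1 stands as a double bond on both sides of the arrow. Nothing is broken outright.

The product, `C[C@H:7]1[N:8](C)[N:1]=[N:5][C:2]1(C)C`, is a neutral five-membered ring of C2, N5, N1, N8 and C7, with three nitrogens in a row and both formal charges gone. C2 keeps its two methyl groups as a ring carbon with four bonds to carbon and nitrogen, and C7 is now a stereocentre, drawn as one configuration.

Both barriers count from the separated molecules, at B3LYP-D3(BJ)/def2-SVP in the gas phase, with geometries and harmonic frequencies of that level; in this class two molecules meet at the saddle point. Zero-point energy is what a molecule's vibrations keep at absolute zero; a barrier takes in its change from starting point to saddle point. The barrier goes from 15.7 kcal/mol in electronic energy to 17.5 kcal/mol with zero-point energy: by +1.8 kcal/mol. 54 reactions of the class are counted: their median correction is +1.7 kcal/mol, and four of five run from +1.2 kcal/mol to +2.1 kcal/mol. What to try on a further reaction of the class: add 1.7 kcal/mol, allow a margin of 0.5 kcal/mol; at least four cases in five stayed inside that. For this reaction the sum is 17.4 kcal/mol, the computed barrier 17.5 kcal/mol: a gap of 0.1 kcal/mol, inside the margin.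

How often such an estimate holds was counted on some computed cases of the class; for further cases it may hold less often.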